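`[Rh+2:6]<-1<-2<-3<-4([O:4]C(=[O:3])C)(<-[n:2]5c(nc(C(=O)NN)nc5-c5cccc[cH:1]5)-c5ccccc5)<-[cH]5[cH]1[cH]2[cH]3[cH-]54`

The groups next to the metal come first, with the triazine nitrogen N2 standing among them: `[Rh+2:6]<-1<-2<-3<-4([O:4]C(=[O:3])C)(<-[n:2]5c(nc(C(=O)NN)nc5-c5cccc[cH:1]5)-c5ccccc5)<-[cH]5[cH]1[cH]2[cH]3[cH-]54>>[Rh+2:6]1<-2<-3<-4<-5(<-[cH]6[cH]2[cH-]3[cH]4[cH]56)(<-[O:4]=C([OH:3])C)<-[n:2]2c(nc(C(NN)=O)nc2-c2ccccc2)-c2[c:1]1cccc2`. In the starting complex Rh6 carries cyclopentadienyl and acetate. The acetate sits on Rh6 through O4, and its other oxygen, O3, stays off the metal. Phenyl rings flank N2 on the triazine, and the ring carbon opposite N2 carries a hydrazide group. C1 is an ortho carbon of one phenyl ring and carries H1. The drawing shows a metalation of an aromatic carbon by rhodium, with the proton passed to a bound carboxylate. As drawn, Rh6-C1 and H1-O3 form, and C1-H1 breaks. In the end structure Rh6, N2 and C1 belong to one new ring, and acetic acid stays on the metal through its carbonyl oxygen O4, with the former H1 on O3. Both geometries and energies come from a neural network potential, OrbMol v2. At the start C1 touches Rh6, though the drawing shows no bond. The whole bears a single positive charge overall, with no counterion. Opening the carboxylate chelate comes before this step and is not in the barrier. This account begins and ends at the two minima of the step. Just this step of the cycle was computed. The drawing leaves several matters open. How far does C1 stand from the metal as the new bond forms? Where does H1 sit between C1 and O3 in the transition state? Does O4 keep its hold while the acetate takes the proton? How tall is the climb, and where does the step finish? The first question goes to the metal and its new neighbour. At the saddle point Rh6-C1 stands at 2.22 Å; it is 2.50 Å in the first minimum and 2.02 Å in the second minimum. The path of the proton comes next. C1-H1 is 1.08 Å in the first minimum and 1.25 Å in the transition structure, and H1-O3 is 1.43 Å in the transition structure and 0.98 Å in the second minimum. The angle C1-H1-O3 measures 163° at the saddle point. O4 answers the third question. In the first minimum Rh6-O4 is 2.03 Å, at the saddle point 2.07 Å, in the second minimum 2.15 Å. The new ring takes its shape around the metal. At the transition state the angle N2-Rh6-C1 is 78°, in the second minimum 79°, and the angle O4-Rh6-C1 measures 100° at the saddle point. The energies come last. OrbMol v2 imitates ωB97M-V/def2-TZVPD, and a small network trained at this level on similar steps corrected the electronic energies. Zero-point energy is left out of the electronic energies, and a hydrogen moves in this step. The zero is the starting minimum, in gas-phase electronic energy. The step makes a climb of 5.1 kcal/mol to the saddle point. The barrier rests on one starting conformer. The step ends 19.2 kcal/mol below its start.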